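I start with what is drawn. The hydroxy member is `C[c:3]1[cH:8]o[c:4](O)[cH:2]1`, a five-membered ring with one oxygen in it. C4 and C8 are the two carbons beside that ring oxygen. C3 bears a methyl group. C4 bears the group that varies, a hydroxy group here and an amino group in `C[c:3]1[cH:8]o[c:4](N)[cH:2]1`. Nothing else differs.

Now the step itself: `C[c:3]1[cH:8]o[c:4](O)[cH:2]1>>C[C:3]1=[CH:2][C:4]2(O)O[CH:8]21`. C4-C8 forms across the ring. The varied group therefore sits directly on an atom that gains a bond. I commit to that: this is a change at a reacting atom.

What would one expect from the structures alone? The forecaster reasoned that both groups would feed a lone pair into the ring of the starting material, which should steady it. It reasoned that the same lone pair would help C4 where the new bond is still incomplete. The forecaster judged the nitrogen lone pair to be the better donor in both roles, and it thought the payoff would be greater at the transition state. The amino member was expected to have the lower barrier, with a gap that should stay within what two like donors could produce.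

Before any energy, the convention: energies are given in electronic energy at ωB97M-V/def2-TZVP//B3LYP-D3(BJ)/def2-SVP in the gas phase, unless something else is named, and a barrier is counted from the minimum at the reactant end of the path. On which member it is, the blind forecast that the amino member would have the lower barrier holds: the barrier in electronic energy above the minimum at the reactant end of the path at ωB97M-V/def2-TZVP//B3LYP-D3(BJ)/def2-SVP in the gas phase for the amino member, 85.8 kcal/mol, is lower than that for the hydroxy member, 89.0 kcal/mol. For the size of the gap, the blind forecast of 2.0 kcal/mol for the gap by which the amino member would lie below the other, both barriers taken in electronic energy above the minimum at the reactant end of the path at ωB97M-V/def2-TZVP//B3LYP-D3(BJ)/def2-SVP in the gas phase, came out 1.2 kcal/mol too small, which counts as a hit. I put the two members side by side: the barrier in electronic energy above the minimum at the reactant end of the path at ωB97M-V/def2-TZVP//B3LYP-D3(BJ)/def2-SVP in the gas phase of the hydroxy member lies 3.2 kcal/mol above that of the amino member.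

Next I look at each transition state. The reacting atoms C4 and C8 form a ring of three atoms there with the ring oxygen, while the changing bonds make the larger ring of C4, C2, C3 and C8. The bond to ask about is C4-C8, the one that touches the varied group. Its length comes next: C4-C8 at the transition state of the amino member, 1.83 Å, is shorter than that bond at the transition state of the hydroxy member, 1.88 Å. How far along is it? A note on the measure: the bond orders are of Wiberg's kind, in the IAO basis, at B3LYP-D3(BJ)/def2-SVP. By that measure, the share of its change in bond order that C4-C8 has made at the transition state of the amino member, 40%, and that at the transition state of the hydroxy member, 43%, are about the same. As for the position on the path, the transition state is central in both members.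

Where does the step end? In the calculation, the reaction energy in electronic energy between the minima at the two ends of the path at ωB97M-V/def2-TZVP//B3LYP-D3(BJ)/def2-SVP in the gas phase for the amino member, 64.0 kcal/mol, is higher than that for the hydroxy member, 62.6 kcal/mol.

One more check, at the level of the geometries. The hydroxy member has a barrier for the hydroxy member of 92.3 kcal/mol in electronic energy above the minimum at the reactant end of the path at B3LYP-D3(BJ)/def2-SVP in the gas phase. The amino member has a barrier for the amino member of 88.5 kcal/mol in electronic energy above the minimum at the reactant end of the path at B3LYP-D3(BJ)/def2-SVP in the gas phase.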